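Student: How high is the barrier for opening `OCc1nc[nH]n1` to `N=CN=C=NCO`, and what does the transition state look like?

Let us begin with what a forecaster could see, and what was hidden. Visible were the two drawn structures, the list of bonds that change, the method and the medium. Hidden was every number of the calculation. With labels the step reads `O[CH2:3][c:2]1[n:9][cH:6][nH:8][n:7]1>>O[CH2:3][N:7]=[C:2]=[N:9][CH:6]=[NH:8]`. The reactant is a five-membered ring holding three nitrogen atoms and two carbon atoms, and the ring carbon C2 carries a hydroxymethyl group through C3. In the product that group sits on nitrogen. C3-N7 forms, C3-C2 breaks and N7-N8 breaks, so the ring is open and an unbranched chain remains.

The forecaster pictured the hydroxymethyl carbon sliding from C2 onto the neighbouring N7 while the ring unzips at the bond between the two nitrogen atoms. It reasoned that nothing outside the ring helps this motion. The forecaster argued that a bridged three-centre passage should be costly, and that cleaving a ring bond in the same event would add to the cost. It expected the barrier to be among the highest for unimolecular rearrangements of this kind. The forecaster thought that bond breaking outweighs bond making, so the transition state should be late. From that lateness it inferred that the breaking contact from C3 to C2 should already be long. The new contact from C3 to N7 was expected to be the shorter of the two, yet still short of a complete bond.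

Now to the computed geometry, beginning with the migrating carbon. At the start the optimised structure has C3-C2 at 1.50 Å at the reactant end of the path, and at the saddle point it has C3-C2 at 1.74 Å at the transition state. On that contact, the forecast of 2.05 Å for C3-C2 came out 0.31 Å too long. The other side of the bridge is the new bond, and the saddle point shows C3-N7 at 2.09 Å. The forecast of 1.90 Å for C3-N7 came out 0.19 Å too short. The ring bond between the nitrogen atoms begins with N7-N8 at 1.35 Å at the reactant end of the path and reaches N7-N8 at 2.57 Å at the transition state. The saddle point carries a single imaginary frequency of 474i cm-1, and of the stretching of the three forming and breaking bonds in the imaginary mode, N7-N8 makes up 55%.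

Lengths tell only part of how far each bond has come, and bond orders tell the rest. A word on definitions: the charges are IAO charges and the bond orders are of Wiberg's kind, in the IAO basis, at B3LYP-D3(BJ)/def2-SVP. Among the two breaking bonds, the bond order of N7-N8 at the transition state, 0.17, is smaller than that of C3-C2, 0.55. In terms of progress, N7-N8 has covered 88% of the way to its product bond order at the transition state, while C3-C2 has covered 46% of the way to its product bond order. For the new bond, C3-N7 has covered 28% of the way to its product bond order. As for the sequence, along the path N7-N8 changes before C3-N7, and along the path C3-C2 lags behind N7-N8. Over all three, the three forming and breaking bonds have made 54% of their change in bond order on average at the transition state. Where the saddle point lies on the path can now be said: the blind forecast that the transition state would be late does not hold: the transition state is central.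

That leaves your question about the height. The convention comes beforehand: energies are given in electronic energy at ωB97M-V/def2-TZVP//B3LYP-D3(BJ)/def2-SVP in the gas phase, unless something else is named, and a barrier is counted from the minimum at the reactant end of the path. The end point of the path lies at a 22.3 kcal/mol reaction energy in electronic energy between the minima at the two ends of the path at ωB97M-V/def2-TZVP//B3LYP-D3(BJ)/def2-SVP in the gas phase. For the climb itself, the calculation finds a barrier in electronic energy above the minimum at the reactant end of the path at ωB97M-V/def2-TZVP//B3LYP-D3(BJ)/def2-SVP in the gas phase that comes to 82.2 kcal/mol. Against this number, the blind forecast of 68.0 kcal/mol for the barrier in electronic energy above the minimum at the reactant end of the path at ωB97M-V/def2-TZVP//B3LYP-D3(BJ)/def2-SVP in the gas phase came out 14.2 kcal/mol too low.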